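Take the five-membered ring in `O=[c:5]1o[c:6](O)[cH:4][nH:3]1` and read off what sits on each atom you will need. C5 carries the carbonyl oxygen, and it stands between the ring oxygen and N3. N3 carries a hydrogen and leads on to C4, which carries a hydrogen of its own. C6 carries the hydroxyl group, and the ring oxygen joins it back to C5. C5 and C6 both hold on to the ring oxygen, and they are not bonded to each other in this drawing. What does the step do with them? Here it is as drawn: `O=[c:5]1o[c:6](O)[cH:4][nH:3]1>>[H]/[N:3]=[CH:4]/[C@@:6]1(O)O[C:5]1=O`.

Which bonds change? Compare the two sides atom by atom. C5-C6 forms and N3-C5 breaks. N3-C4 rises to a double bond, and C6-C4 drops to a single bond. The ring oxygen stays on both C5 and C6, the carbonyl oxygen stays on C5, and the hydroxyl group stays on C6. The drawn product has a three-membered ring that holds the carbonyl carbon. N3 has left the ring and sits at the end of an imine on C4, and C4 hangs on C6.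

What should you expect from these groups alone? A forecaster reasoned from the structures only. The forecaster mistook C6 for the nucleophilic carbon end of an enol-ether-like fragment, though in an enol ether that end is the alkene carbon farther from the oxygen, here C4. It expected C5 to be a weak electrophile because both neighbouring heteroatoms would donate into it. It expected C6 to begin the attack on C5 and to build a tetrahedral-like arrangement there while N3-C5 was still largely intact. Only afterward would N3-C5 lengthen and break, with the nitrogen lone pair released into the imine. That would make the forming bond the earlier event. The forecaster pictured one transition state with staggered bond changes, and it concluded that the path would run in two stages.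

What about the energy? The forecaster reasoned that the three-membered ring of the product and the lost conjugation of the reactant ring would make the step strongly uphill. It expected the transition state to resemble the product and so to lie late. The forecaster guessed a value for the barrier on the strength of that reasoning.

Now walk the path with the calculation in hand. Two conventions come along. What follows is electronic energy at B3LYP-D3(BJ)/def2-SVP in the gas phase wherever nothing else is named, with each barrier counted from the minimum at the reactant end of the path. By bond order is meant the Wiberg bond order in the IAO basis.

Watch the two distances from C5, one to N3 and one to C6. At 2% of the stretch of the path in which the bonds change the electronic energy at B3LYP-D3(BJ)/def2-SVP in the gas phase is 27.6 kcal/mol above the minimum at the reactant end of the path, with C5-C6 at 2.16 Å (bond order 0.01), N3-C5 at 1.43 Å (1.04).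

Next, look for the top of the climb. Where does the transition state lie? The transition state comes at 64% of the stretch of the path in which the bonds change. Look at C5 again, with the same two distances. At 64% of the stretch of the path in which the bonds change the electronic energy at B3LYP-D3(BJ)/def2-SVP in the gas phase is 87.3 kcal/mol above the minimum at the reactant end of the path, with C5-C6 at 1.86 Å (bond order 0.35), N3-C5 at 2.02 Å (0.37).

How much remains? At 64% of that stretch the path is not yet at its end: the energy there lies 41.6 kcal/mol above the minimum at the product end of the path. The calculation gives a 45.7 kcal/mol reaction energy in electronic energy between the minima at the two ends of the path at B3LYP-D3(BJ)/def2-SVP in the gas phase.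

How high is the top of the climb? The climb comes out as a barrier in electronic energy above the minimum at the reactant end of the path at B3LYP-D3(BJ)/def2-SVP in the gas phase that comes to 87.3 kcal/mol. Beside it stands a barrier in electronic energy above the minimum at the reactant end of the path at ωB97M-V/def2-TZVP//B3LYP-D3(BJ)/def2-SVP in the gas phase that comes to 86.8 kcal/mol. The blind forecast of 55.0 kcal/mol for the barrier in electronic energy above the minimum at the reactant end of the path at B3LYP-D3(BJ)/def2-SVP in the gas phase lies 32.3 kcal/mol under the calculated value.

As for the place of the saddle point on the path, the blind forecast that the transition state would be late does not hold: judged by how far the bond changes have come, the transition state is central. At the transition state, N3-C5 is further along than C5-C6.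

Now take the two bonds one at a time. C5-C6 reaches half of its change at 69% of the stretch of the path in which the bonds change. N3-C5 reaches half of its change at 48% of that stretch.

What of the shape of the path? The blind forecast that the path would run in two stages does not hold: along the path the bonds change in one stage. And the sequence? The forecast that C5-C6 would change before N3-C5 along the path has the numbers leaning against it: they put N3-C5 ahead, though not by enough on every measure for a firm call.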